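In `CC(=O)[C:9]#[N+:5][O-:1].CC(C)(C)[C:7]#[CH:2]>>CC(=O)[c:9]1[n:5][o:1][c:7](C(C)(C)C)[cH:2]1`, two bonds have to be made, C9-C2 and O1-C7, and none has to be broken outright. C2-C7 and C9-N5 are triple bonds on the left of the arrow and ring bonds on the right; N5-O1 is a single bond on both sides.

The step drawn here, read from left to right, is a 1,3-dipolar cycloaddition of a nitrile oxide to an alkyne.

What does the nitrile oxide bring? It is `CC(=O)[C:9]#[N+:5][O-:1]`, a chain of three reacting atoms: C9, N5 and O1. C9 carries an acetyl group and is triple-bonded to N5. N5 holds a formal positive charge. O1 holds a formal negative charge and is bonded to N5 alone.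

What does the alkyne bring? It is `[CH:2]#[C:7]C(C)(C)C`, a terminal alkyne. C2 bears one hydrogen, C7 bears a tert-butyl group, and the triple bond C2-C7 is the one multiple bond in the molecule.

Which end meets which? C9, the acetyl-bearing end of the chain, joins C2, the carbon with the hydrogen. O1, the other end of the chain, joins C7, the carbon with the tert-butyl group. N5 takes up no new bond. The bonds within the acetyl group and the tert-butyl group stay as drawn.

What is new in the product? `CC(=O)[c:9]1[cH:2][c:7](C(C)(C)C)[o:1][n:5]1` is an isoxazole, a five-membered ring closed by the two new bonds and running O1, N5, C9, C2, C7. It has no formal charges. C9 bears the acetyl group, C2 the hydrogen and C7 the tert-butyl group.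

Electronic energies in the gas phase, barriers from the separated molecules; both levels on geometries from B3LYP-D3(BJ)/def2-SVP. The barrier of this step: 3.3 kcal/mol at B3LYP-D3(BJ)/def2-SVP; 6.4 kcal/mol at B3LYP-D3(BJ)/def2-TZVP; the move, +3.1 kcal/mol. For that change the class's median is +2.8 kcal/mol over 111 steps computed alike; eight of ten lie between +2.2 kcal/mol and +3.8 kcal/mol; this step lies inside that span. A next step of this class computed alike: its barrier at B3LYP-D3(BJ)/def2-SVP plus the class's median, give or take 1.0 kcal/mol, is what to expect at B3LYP-D3(BJ)/def2-TZVP: it held in eight of ten or more of these steps. For this step too the sum came within the allowance: 6.1 kcal/mol, 0.3 kcal/mol from its barrier at B3LYP-D3(BJ)/def2-TZVP; without the median added the miss is 3.1 kcal/mol; this step is one of the 111 steps counted.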